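On the board we have `N#Cc1cccc(C[CH2:5][C:7](=O)[CH:8]=[N+:6]=[N-:1])c1>>N#Cc1cccc(C[CH2:5][CH:8]=[C:7]=O)c1.[N:6]#[N:1]`. C7 is the carbonyl carbon, and it carries the methylene C5 on one side and the diazo carbon C8 on the other. C8 bears one hydrogen and N6, and N6 is joined to the terminal N1. One further methylene links C5 to a benzene ring, and that ring has a cyano group meta to the chain.

As drawn, from left to right, this step is a Wolff rearrangement.

Reading across the arrow, we see that C5-C7 breaks, C5-C8 forms, C8-N6 breaks, and C7-C8 rises to a double bond. N6 and N1 leave as dinitrogen.

What should this cost us? The forecaster reasoned that loss of dinitrogen and the shift of C5 would share one step. It thought that the migrating C5-C7 bond would stabilize the electron deficiency developing at C8. It argued that overlapping bond breaking and bond making would keep the saddle point from being a free carbene. It judged a primary alkyl group a decent migrator. Conjugation in the diazo ketone should raise the climb. The forecaster expected the step to release energy because the triple bond of free dinitrogen should be stronger than the bonding in the diazo group. Lost conjugation of the carbonyl with C8 should count against that.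

Now we need a common footing for the energies. The level is ωB97M-V/def2-TZVP//B3LYP-D3(BJ)/def2-SVP in the gas phase and the energies are given in electronic energy, unless something else is named; a barrier is counted from the reactant at its lowest located minimum.

How high is the saddle point? The calculation arrives at a barrier of 35.1 kcal/mol in electronic energy above the reactant at its lowest located minimum at ωB97M-V/def2-TZVP//B3LYP-D3(BJ)/def2-SVP in the gas phase. Concerning this climb, the blind forecast of 28.0 kcal/mol for the barrier in electronic energy above the reactant at its lowest located minimum at ωB97M-V/def2-TZVP//B3LYP-D3(BJ)/def2-SVP in the gas phase came out 7.1 kcal/mol too low.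

Let us stay with the same saddle point and change only the kind of energy. Our next line carries a barrier of 31.7 kcal/mol in electronic energy with zero-point energy above the reactant at its lowest located minimum at ωB97M-V/def2-TZVP//B3LYP-D3(BJ)/def2-SVP in the gas phase. Below it we write a barrier of 32.2 kcal/mol in enthalpy above the reactant at its lowest located minimum at ωB97M-V/def2-TZVP//B3LYP-D3(BJ)/def2-SVP in the gas phase.

The free energy of activation is the difference in Gibbs free energy between the saddle point and the reactant, the quantity that enters the rate constant in transition-state theory.

For this step we write down a barrier of 31.2 kcal/mol in free energy (harmonic, 1 atm) above the reactant at its lowest located minimum at ωB97M-V/def2-TZVP//B3LYP-D3(BJ)/def2-SVP in the gas phase. Another treatment of the low modes brings a barrier of 31.3 kcal/mol in free energy (low modes after Grimme, 1 atm) above the reactant at its lowest located minimum at ωB97M-V/def2-TZVP//B3LYP-D3(BJ)/def2-SVP in the gas phase. A change of standard state brings a barrier of 31.2 kcal/mol in free energy (harmonic, 1 M) above the reactant at its lowest located minimum at ωB97M-V/def2-TZVP//B3LYP-D3(BJ)/def2-SVP in the gas phase and a barrier of 31.3 kcal/mol in free energy (low modes after Grimme, 1 M) above the reactant at its lowest located minimum at ωB97M-V/def2-TZVP//B3LYP-D3(BJ)/def2-SVP in the gas phase.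

Where does the step lead? The path closes with a reaction energy of -33.2 kcal/mol in electronic energy between the minima at the two ends of the path at ωB97M-V/def2-TZVP//B3LYP-D3(BJ)/def2-SVP in the gas phase. We also note a reaction energy of -23.5 kcal/mol in electronic energy between the minima at the two ends of the path at B3LYP-D3(BJ)/def2-SVP in the gas phase. The last entry on the board is a reaction energy of -31.6 kcal/mol in electronic energy between the separate, relaxed molecules of the two sides at ωB97M-V/def2-TZVP//B3LYP-D3(BJ)/def2-SVP in the gas phase. The blind forecast of -15.0 kcal/mol for the reaction energy in electronic energy between the separate, relaxed molecules of the two sides at ωB97M-V/def2-TZVP//B3LYP-D3(BJ)/def2-SVP in the gas phase came out 16.6 kcal/mol too high.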